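At the reactant end of the path stands the open chain `CC(N[CH:6](C)O)[CH:7]=[O:4]`, with every bond still as drawn. A nitrogen atom links two carbon centres. One of them is C6, which carries a methyl group, a hydroxyl group and the hydrogen H6. The other is an unlabelled carbon with a methyl group of its own, and it is attached to the aldehyde carbon C7, which is doubly bonded to O4. The product is `CC1N[C:6](C)(O)[CH:7]1[OH:4]`, a ring of four atoms made up of the nitrogen, C6, C7 and the methyl-bearing carbon between nitrogen and C7.

A comparison of the two drawings gives the list of changes. C6-C7 forms and closes the ring. C6-H6 breaks, and O4-H6 forms. The hydrogen leaves carbon and ends on the former carbonyl oxygen. C7-O4 drops to a single bond, and the aldehyde becomes a secondary alcohol on the ring. The four reacting atoms C6, H6, O4 and C7 themselves make up a ring of four atoms in the transition state.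

Several questions are open. How many stages does the path have? Where on it does the transition state lie? Which of the three bonds to C6 and H6 has come furthest there? How high is the barrier?

Two conventions are needed to follow the path. For the energies, barriers are counted from the minimum at the reactant end of the path; unless something else is named they are given in electronic energy, in the gas phase, at B3LYP-D3(BJ)/def2-SVP. For the bonds, by bond order is meant the Wiberg bond order in the IAO basis, by charge the IAO charge.

The starting place to inspect is the beginning of the stretch, where the distances from C6 to C7 and from H6 to O4 show how the four reacting atoms stand. The calculation gives that at 2% of the stretch of the path in which the bonds change the electronic energy at B3LYP-D3(BJ)/def2-SVP in the gas phase is 29.1 kcal/mol above the minimum at the reactant end of the path, with C6-C7 at 2.31 Å (bond order 0.04), O4-H6 at 1.99 Å (0.00), C6-H6 at 1.08 Å (0.81).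

On the number of stages, the calculation finds that the path runs in one stage. The summit is located next: the transition state lies at 69% of the stretch of the path in which the bonds change, and judged by how far the bond changes have come, the transition state is central.

What remains to be asked at the summit is how the three bonds compare with one another. The bond from carbon to hydrogen is set against each new bond in turn. According to the calculation, C6-H6 is further along than C6-C7 at the transition state, and at the transition state, C6-H6 is further along than O4-H6. The midpoint of each bond's own change places it on the path. For the bond that is given up, C6-H6 reaches half of its change at 54% of the stretch of the path in which the bonds change. For the two new bonds, C6-C7 reaches half of its change at 71% of that stretch, and O4-H6 reaches half of its change at 76% of that stretch.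

Beyond the summit, the thing to look at is the position of H6 between its old partner C6 and its new partner O4, along with the ring-closing distance. The calculation gives that at 76% of the stretch of the path in which the bonds change the electronic energy at B3LYP-D3(BJ)/def2-SVP in the gas phase is 80.4 kcal/mol above the minimum at the reactant end of the path, with C6-C7 at 1.94 Å (bond order 0.57), O4-H6 at 1.20 Å (0.44), C6-H6 at 1.73 Å (0.08).

The height of the summit is the remaining question. Along the path itself the calculation gives an 84.4 kcal/mol barrier in electronic energy above the minimum at the reactant end of the path at B3LYP-D3(BJ)/def2-SVP in the gas phase. A single-point energy on the same geometries gives an 85.1 kcal/mol barrier in electronic energy above the minimum at the reactant end of the path at ωB97M-V/def2-TZVP//B3LYP-D3(BJ)/def2-SVP in the gas phase.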